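In `C/[N+:2]([CH2-:7])=[CH:3]/C.Cl[C:1]#[CH:5]>>C[N:2]1[CH2:7][CH:5]=[C:1](Cl)[C@@H:3]1C` the bonds to make are C3-C1 and C7-C5, and no bond breaks outright. The C3-N2 double bond drops to a single bond, and the C1-C5 triple bond drops to a double bond. One molecule is a small open-chain dipole of three atoms, C3, N2 and C7. Its nitrogen N2 carries a formal positive charge and a methyl group. C7 is a methylene end with a formal negative charge. C3 is the substituted end: it bears one hydrogen and a methyl group, and that methyl group is drawn trans to the methyl group on N2. The other molecule is chloroethyne, an alkyne with chlorine on C1 and hydrogen on C5. The product is a ring of five atoms holding one nitrogen. In it the formal charges are gone, N2 is a neutral amine nitrogen, C3 is a stereocentre, and C1 bears chlorine on the ring double bond.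

A card (a summary in numbers, counted over reactions of one class) of this reaction's class rests on 33 reactions that we have computed ourselves; each is, as drawn, a 1,3-dipolar cycloaddition of an azomethine ylide to an alkyne; all of them pair an azomethine ylide with a terminal alkyne; the card takes, of each reaction, the path that bonds the substituted carbon of the alkyne to the substituted carbon end of the dipole and takes the dipole in the form with the group on its substituted carbon end trans to its N-methyl group; their size: 8 to 11 non-hydrogen atoms in all. Measured from the separated molecules, every barrier here is an electronic energy at ωB97M-V/def2-TZVP//B3LYP-D3(BJ)/def2-SVP in the gas phase. From -1.0 kcal/mol to 3.8 kcal/mol run the middle eight tenths of the card's barriers; the median of all is 1.0 kcal/mol; where a barrier bears a minus sign the saddle point lies below the separated molecules. On its own members, one left out at a time, the card's estimate errs by 1.9 kcal/mol on the mean and stays within two kcal/mol for 58% of them. This reaction's own estimate, made without it, is 1.1 kcal/mol. For this reaction the calculation gives a barrier of 0.5 kcal/mol. Held against the range that eight in ten of the card's barriers fill, this barrier lies inside it. At 0.6 kcal/mol too high, the estimate's miss is smaller than the card's mean error of 1.9 kcal/mol. For the two forming bonds the card keeps two counts: one of the shorter and one of the longer in each reaction; at the saddle point, in eight of ten of the card's reactions the shorter forming bond (C3-C1 here) measures between 2.29 Å and 2.53 Å; the card's estimate is 2.44 Å, the calculated length 2.49 Å; in eight of ten of the card's reactions the longer forming bond (C7-C5 here) measures between 2.52 Å and 2.72 Å; the card's estimate is 2.60 Å, the calculated length 2.69 Å.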